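Student: How high is the barrier when formaldehyde is inserted into the carbon-oxygen bond of this ethyl peroxide, and what does the saddle point look like?

Let us begin with what a forecaster had in hand, and what it lacked. It saw the two reactants, `[O:8]=[CH2:9]` and `C[CH2:5][O:4]ON`, the single product `C[CH2:5][O:8][CH2:9][O:4]ON`, and the list of bonds that change. It saw no energy, no length and no bond order from any calculation. From the drawn structures anyone can read the following. C9-O4 forms, C5-O8 forms, and C5-O4 breaks. The carbonyl bond C9-O8 drops to a single bond. The four reacting atoms C5, O4, C9 and O8 make a ring of four at the saddle point.

Now the reasoning. The forecaster reasoned that a saturated carbon undergoing substitution inside so small a ring could not reach a linear arrangement, and that such four-centre rearrangements should be costly. It thought the methyl group on C5 and the aminooxy group on O4 would help only weakly, and it expected the unsubstituted carbonyl carbon to be as accessible as such a carbon could be. From this the forecaster inferred its figure for the barrier. The forecaster judged the balance of bonds made and lost to be close to even, so it expected a central transition state. It expected C5-O4 to be stretched beyond a normal single bond yet still short of broken. The forecaster thought the new C9-O4 bond would be somewhat shorter than that, because a trigonal carbonyl carbon should pyramidalise readily toward the incoming oxygen.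

Next, the geometry from the calculation. The saddle point shows 1.53 Å for C9-O4 and 2.24 Å for C5-O8 and 2.09 Å for C5-O4 at the transition state. A word on the bookkeeping of bonds: the bond orders are of Wiberg's kind, in the IAO basis and the charges are IAO charges, at B3LYP-D3(BJ)/def2-SVP on the data set's geometries. On the two new bonds: C9-O4 has made 81% of its change in bond order at the transition state, and C5-O8 has made 38% of its change in bond order. For the breaking bond, C5-O4 has made 63% of its change in bond order. The former carbonyl bond appears as C9-O8 with a bond order of 1.25. Over the ring, on average the three forming and breaking bonds stand at 61% of their change in bond order.

Now the energies, and their convention: barriers are counted from the separate reactants, each as the data set optimised it on its own; unless something else is named they are given in electronic energy, in the gas phase, at B3LYP-D3/TZVP. The energies are the RGD1 data set's own, at B3LYP-D3/TZVP; the set assigned the saddle point to this reaction with a trained classifier and reports no path followed from it at a DFT level; bond orders and charges are ours, at B3LYP-D3(BJ)/def2-SVP on the data set's geometries. The calculation gives a 51.2 kcal/mol barrier in electronic energy at B3LYP-D3/TZVP in the gas phase (above the separate reactants, each as the data set optimised it on its own). For the step as a whole it gives a reaction energy of -18.0 kcal/mol in electronic energy at B3LYP-D3/TZVP in the gas phase (between the molecules of the two sides, each as the data set optimised it on its own). At this level, the step lies further downhill than the nearly even balance that the forecaster expected. The way back meets a 69.2 kcal/mol reverse barrier in electronic energy at B3LYP-D3/TZVP in the gas phase (above the product as the data set optimised it on its own).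

That leaves the verdicts, one item at a time. On the height: the blind forecast of 44.0 kcal/mol for the barrier in electronic energy at B3LYP-D3/TZVP in the gas phase (above the separate reactants, each as the data set optimised it on its own) came out 7.2 kcal/mol too low. On where the saddle point lies: the blind forecast that the transition state would be central does not hold: the transition state is late. On the new bond to the carbonyl carbon: the blind forecast of 1.90 Å for C9-O4 at the transition state came out 0.37 Å too long. On the breaking bond: the forecast of 2.02 Å for C5-O4 came out 0.07 Å too short, which counts as a hit.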